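Which bonds have to be made and broken in `CCC(=O)[C@@H:1]1[CH2:8][C:7](c2ccccc2)=[N:3]1>>CCC(=O)/[CH:1]=[N:3]/[C:7](c1ccccc1)=[CH2:8]`? One bond breaks: C8-C1, the ring bond between the methylene carbon and the carbon that bears the ketone. No pair of atoms that stand apart on the left comes to be bonded on the right. The other changes are changes of order between atoms that stay joined: C8-C7 rises to a double bond, N3-C1 rises to a double bond, and C7-N3 drops to a single bond.

What is the molecule on the left? It is a four-membered ring of C1, C8, C7 and N3. The one double bond of this ring joins C7 and N3. C1 and C8 are saturated carbons, and a single bond from N3 to C1 closes the ring.

The step drawn here, read from left to right, is a four-electron ring opening of a 1-azetine.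

What is the molecule on the right? It is an open chain of four atoms, running C1, N3, C7, C8, with a double bond at each end of the chain and a single bond in its middle. The nitrogen stands inside the chain, and C8 is its methylene end.

Which groups sit on these atoms? C1 carries a propanoyl group, attached through its carbonyl carbon, and one hydrogen, and it is the stereocentre of the reactant. C7 carries a phenyl group. C8 carries two hydrogens. N3 carries no substituent, and its only neighbours are C1 and C7. The two ends of the breaking bond thus differ as drawn: the ketone stands on one end, and the other end has hydrogens alone.

Where do these groups end up? The propanoyl group stays on C1, which in the product is the carbon of the carbon-nitrogen double bond and is a stereocentre no longer. The phenyl group stays on C7, which in the product is the inner carbon of the carbon-carbon double bond. The ethyl part of the ketone and the phenyl ring take no part in the bond changes. C8 keeps both its hydrogens and C1 keeps its one, so no hydrogen moves in this step.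

Energies are electronic, at B3LYP-D3(BJ)/def2-SVP in the gas phase, counted from the minimum at the reactant end of the path; how far a bond has come means the share made of its change in Wiberg bond order between the path's two ends. This step's barrier is 31.4 kcal/mol and its reaction energy -4.2 kcal/mol. The saddle point has C8-C1 at 2.12 Å (bond order 0.56).

At the saddle point the breaking bond has come 45% of its way; its class, 284 steps computed alike, has a median of 46%, with eight of ten from 44% to 50%: this step lies at the lower edge of that span, within a point of its end. Of these steps the half with a reaction energy of -6.2 kcal/mol or under has its saddle points at a median of 45%, the other half at 47%: in this class the bonds have come less far at the saddle points of the more downhill steps; this step is of the less downhill half. Beside two other classes computed alike, from the most downhill on, each with its median reaction energy and the median of how far the bonds have come at its saddle points: 196 steps of the kind a retro-Diels-Alder loss of dinitrogen from the bicyclic adduct of an azine and an alkene: -35.2 kcal/mol, 39%; 657 steps of the kind a 1,3-dipolar cycloaddition of a diazo compound to an alkene: -23.3 kcal/mol, 34%; this step's own class, 284 steps: -6.2 kcal/mol, 46%. Within 4 points of the median of this step's class: there lie eight of ten or more of its steps, and so much a next step of the class has to allow for; less far the more downhill that next step is. At the more reliable ωB97M-V/def2-TZVP the median reaction energy for the 1,3-dipolar cycloaddition of a diazo compound to an alkene would be about -31 kcal/mol in place of -23.3 kcal/mol.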